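Here is the step as drawn, and we begin with what sits on and beside the reacting atoms: `C[C@@H]1[C@@H](C=O)[C@@:8]2(C)[N:4]=[CH:9][C@@H:2]1[N:7]=[N:1]2>>C[C@@H]1[C@@H](C=O)[C:8](C)=[N:4][CH:9]=[CH:2]1.[N:7]#[N:1]`. C8 carries a methyl group. It is bonded to N4, to N1 and to the ring carbon that bears the formyl group. C2 carries a hydrogen. It is bonded to C9, to N7 and to the ring carbon that bears the other methyl group. C9 carries a hydrogen too and stands in a double bond to N4. N1 and N7 stand in a double bond to each other, and they form one bridge between C8 and C2. N4 and C9 form a second bridge between the same two carbons, and the two substituted ring carbons form a third. On the board we circle C8 and C2, the two carbons that hold the azo bridge.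

As drawn, from left to right, this step is a retro-Diels-Alder loss of dinitrogen from the bicyclic adduct of an azine and an alkene.

Let us write down what the arrow asks for. C8-N1 breaks and N7-C2 breaks. C8-N4 rises to a double bond and C2-C9 rises to a double bond, while C9-N4 drops to a single bond. N1-N7 rises to a triple bond and leaves as dinitrogen.

Before we look at any number, let us follow a forecaster who had only these structures to go on. The forecaster reasoned that the stability of dinitrogen and the new conjugation in the ring should make the step strongly exothermic, and that this should ease the barrier. From the structures one would expect the two breaking bonds to differ. The forecaster argued that the methyl group and the neighbouring N4 should let C8 carry positive or radical character well. C8 should also turn readily into the carbon of a carbon-nitrogen double bond. With a hydrogen in place of that methyl group, C2 should hold on to N7 harder, and N7-C2 should lag behind C8-N1. One would therefore expect C8-N1 to change before N7-C2. The forecaster pictured a path in two stages, with the second bond expected to unravel in a later stage on the far side of the transition state. The forecaster judged that the need to break a strong carbon-nitrogen bond should keep the transition state central.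

Now we turn to the calculation, and first we fix what its numbers mean. The level is B3LYP-D3(BJ)/def2-SVP in the gas phase and the energies are given in electronic energy, unless something else is named; a barrier is counted from the minimum at the reactant end of the path. Bond orders are Wiberg bond orders in the IAO basis.

We take the path from the reactant end and keep our eyes on the two bridgehead bonds, C8-N1 and N7-C2, and on the energy beside them. 2% into the stretch of the path in which the bonds change, the electronic energy at B3LYP-D3(BJ)/def2-SVP in the gas phase stands at 1.6 kcal/mol above the minimum at the reactant end of the path; C8-N1 is 1.59 Å long (bond order 0.85), N7-C2 is 1.57 Å long (0.88).

Where on this stretch does the saddle point stand? The transition state lies at 26% of the stretch of the path in which the bonds change. We look there at the same two lengths and bond orders. 26% into the stretch of the path in which the bonds change, the electronic energy at B3LYP-D3(BJ)/def2-SVP in the gas phase stands at 7.3 kcal/mol above the minimum at the reactant end of the path; C8-N1 is 1.83 Å long (bond order 0.56), N7-C2 is 1.83 Å long (0.58).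

The climb to the transition state comes out as a barrier of 7.3 kcal/mol in electronic energy above the minimum at the reactant end of the path at B3LYP-D3(BJ)/def2-SVP in the gas phase. Right beside it stands a barrier of 11.0 kcal/mol in electronic energy above the minimum at the reactant end of the path at ωB97M-V/def2-TZVP//B3LYP-D3(BJ)/def2-SVP in the gas phase. The blind forecast of 27.0 kcal/mol for the barrier in electronic energy above the minimum at the reactant end of the path at B3LYP-D3(BJ)/def2-SVP in the gas phase came out 19.7 kcal/mol too high. As for the place of the saddle point on the path, the blind forecast that the transition state would be central does not hold: judged by how far the bond changes have come, the transition state is early.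

Now we set the two breaking bonds side by side at that saddle point. C8-N1 and N7-C2 are about equally far along at the transition state. What about the whole stretch, bond by bond? C8-N1 is half changed at 33% of the stretch of the path in which the bonds change, and N7-C2 is half changed at 33% of that stretch. On the sequence of the two breaking bonds, the blind forecast that C8-N1 would change before N7-C2 along the path does not hold: along the path C8-N1 and N7-C2 change together. The forecast that the path would run in two stages does not hold: the path runs in one stage.

Further along the path, we look a last time at the same two bonds and the energy. 77% into the stretch of the path in which the bonds change, the electronic energy at B3LYP-D3(BJ)/def2-SVP in the gas phase stands at 14.0 kcal/mol below the minimum at the reactant end of the path; C8-N1 is 2.30 Å long (bond order 0.09), N7-C2 is 2.36 Å long (0.10). At 77% of that stretch the path is not yet at its end: the energy there lies 20.1 kcal/mol above the minimum at the product end of the path. The calculation gives a reaction energy in electronic energy between the minima at the two ends of the path at B3LYP-D3(BJ)/def2-SVP in the gas phase that comes to -34.1 kcal/mol.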